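`C1CC[C:8]([C:9](C2OCCO2)=[O:4])=[C:5]([CH3:3])C1`

Which quantity changes from member to member along with the barrier when only the group on C9 is swapped?

I start from one member, drawn as a whole reaction: `C1CC[C:8]([C:9](C2OCCO2)=[O:4])=[C:5]([CH3:3])C1>>C1CC/[C:8](=[C:9](\C2OCCO2)[OH:4])[C:5](=[CH2:3])C1`. I read the atoms one at a time. C9 carries O4 by a double bond and is bonded to C8. C8 is double-bonded to C5, and C5 bears the methyl carbon C3. H3 sits on C3 in the reactant and on O4 in the product. So H3-O4 forms and H3-C3 breaks. The drawing shows more. C3-C5 rises to a double bond, and C8-C9 rises to a double bond. C5-C8 drops to a single bond, and C9-O4 drops to a single bond. The carbocycle holds six atoms as drawn. All four members share this frame.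

Now what differs. Here are the other three reactants: `[CH3:3][C:5]1=[C:8]([C:9](=[O:4])c2cccnc2)CCCC1`, `[CH3:3][C:5]1=[C:8]([C:9](=[O:4])c2ccncc2)CCCC1` and `CC(=O)OC[C:9](=[O:4])[C:8]1=[C:5]([CH3:3])CCCC1`. The change sits on C9, the carbon that holds O4. I sort the members by the atom bonded to C9. In the 1,3-dioxolan-2-yl member that atom is a saturated ring carbon bearing two ring oxygens. In the acetoxymethyl member it is a methylene carbon bearing the single-bonded oxygen of an ester. That makes my first pair: a saturated carbon with oxygen on it. In the 3-pyridyl and 4-pyridyl members, C9 holds a carbon of a pyridyl ring. That makes my second pair. Within it, only the place of the ring nitrogen differs. In the 4-pyridyl member the nitrogen stands opposite the ring carbon bonded to C9. In the 3-pyridyl member one ring carbon separates the two.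

How high is the climb? Here the level is ωB97M-V/def2-TZVP//B3LYP-D3(BJ)/def2-SVP in the gas phase, energies are told in electronic energy and a barrier is measured from the reactant at its lowest located minimum, save where something else is named. I line up the four shifts of H3, in rising order of the barrier in electronic energy above the reactant at its lowest located minimum at ωB97M-V/def2-TZVP//B3LYP-D3(BJ)/def2-SVP in the gas phase: the acetoxymethyl member, 31.7 kcal/mol; the 4-pyridyl member, 33.0 kcal/mol, and the 1,3-dioxolan-2-yl member, 33.1 kcal/mol, about the same; the 3-pyridyl member, 34.4 kcal/mol. That leaves a range of 2.7 kcal/mol between the lowest and the highest value of the barrier in electronic energy above the reactant at its lowest located minimum at ωB97M-V/def2-TZVP//B3LYP-D3(BJ)/def2-SVP in the gas phase in the series.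

Now the reaction energies. I begin with the pair that has oxygen on the saturated carbon. The calculation puts a reaction energy for the 1,3-dioxolan-2-yl member of 10.5 kcal/mol in electronic energy between the reactant and the product, each at its lowest located minimum at ωB97M-V/def2-TZVP//B3LYP-D3(BJ)/def2-SVP in the gas phase. Beside it stands a reaction energy for the acetoxymethyl member of 11.5 kcal/mol in electronic energy between the reactant and the product, each at its lowest located minimum at ωB97M-V/def2-TZVP//B3LYP-D3(BJ)/def2-SVP in the gas phase. Then I take the pyridyl pair. One placement of the nitrogen carries a reaction energy for the 3-pyridyl member of 12.2 kcal/mol in electronic energy between the reactant and the product, each at its lowest located minimum at ωB97M-V/def2-TZVP//B3LYP-D3(BJ)/def2-SVP in the gas phase. The other carries a reaction energy for the 4-pyridyl member of 14.9 kcal/mol in electronic energy between the reactant and the product, each at its lowest located minimum at ωB97M-V/def2-TZVP//B3LYP-D3(BJ)/def2-SVP in the gas phase. Does the reaction energy go along with the barrier here?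

Among the four members, in two of the three pairs that differ in both, the lower barrier in electronic energy above the reactant at its lowest located minimum at ωB97M-V/def2-TZVP//B3LYP-D3(BJ)/def2-SVP in the gas phase goes with the lower reaction energy between the reactant and the product, each at its lowest located minimum, in the other one with the higher: the two do not go one way together; in two further pairs the barrier differs though the reaction energy does not.

I turn to the transition state itself. By bond order is meant the Wiberg bond order in the IAO basis, by charge the IAO charge, at B3LYP-D3(BJ)/def2-SVP. Where on the path does each transition state sit? The transition state is central in all four members.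

How far have the two bonds to H3 come? In the pair with oxygen on the saturated carbon, the two forming and breaking bonds have made 56% of their change in bond order on average at the transition state of the acetoxymethyl member, and the two forming and breaking bonds have made 53% of their change in bond order on average at the transition state of the 1,3-dioxolan-2-yl member. Among the pyridyl members, the two forming and breaking bonds have made 55% of their change in bond order on average at the transition state of the 4-pyridyl member, and the two forming and breaking bonds have made 53% of their change in bond order on average at the transition state of the 3-pyridyl member.

Which of the two bonds has come further? H3-C3 and H3-O4 are about equally far along at the transition state of the 1,3-dioxolan-2-yl member, and at the transition state of the acetoxymethyl member, H3-C3 and H3-O4 are about equally far along. I check the pyridyl pair as well: at the transition state of the 4-pyridyl member, H3-C3 and H3-O4 are about equally far along, and at the transition state of the 3-pyridyl member, H3-C3 and H3-O4 are about equally far along.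

How evenly do the two bonds change? I read a synchronicity of 0.96 at the transition state of the 1,3-dioxolan-2-yl member and a synchronicity of 0.96 at the transition state of the 3-pyridyl member. The remaining pair carries a synchronicity of 0.96 at the transition state of the acetoxymethyl member and a synchronicity of 0.96 at the transition state of the 4-pyridyl member.

What about a plain length? I take the new bond to O4. The optimised structures have an H3-O4 distance of 1.21 Å at the transition state of the acetoxymethyl member and an H3-O4 distance of 1.23 Å at the transition state of the 4-pyridyl member. Next come an H3-O4 distance of 1.24 Å at the transition state of the 1,3-dioxolan-2-yl member and an H3-O4 distance of 1.24 Å at the transition state of the 3-pyridyl member.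

One quantity remains, the charge on the atom that takes up H3. I find a charge of -0.43 e on O4 at the transition state of the acetoxymethyl member and a charge of -0.43 e on O4 at the transition state of the 4-pyridyl member. I also read a charge of -0.44 e on O4 at the transition state of the 3-pyridyl member and a charge of -0.45 e on O4 at the transition state of the 1,3-dioxolan-2-yl member.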